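`C[C:6](=O)[O:4]/[CH:8]=[C:9](/CC#N)[C:2](C)=[O:5]>>C[C:6](=O)[O:5]/[C:2](C)=[C:9](/CC#N)[CH:8]=[O:4]`

`C[C:6](=O)[O:4]/[CH:8]=[C:9](/Cl)[C:2](C)=[O:5]>>C[C:6](=O)[O:5]/[C:2](C)=[C:9](/Cl)[CH:8]=[O:4]`

One class holds both reactions shown: taken from left to right as drawn, either one is a 1,5-shift of an acyl group between the two oxygens of an enol ester of a 1,3-dicarbonyl compound.

One group separates the two reactions: a cyanomethyl group in the cyanomethyl member, a chlorine atom in the chloro member. The left-hand side of each is an enol ester: the acetyl carbon C6 is bonded to O4, O4 to C8, and C8 to C9 by a double bond, while C9 is also joined to C2, the carbonyl carbon of a methyl ketone with O5 as its oxygen. The right-hand side of each carries the acetyl group on O5, which is bonded to C2, and an aldehyde group made up of C8 and O4 on C9. Both members change the same bonds. O5-C6 is the new bond on the right-hand side, and O4-C6 is lost. C2-C9 rises to a double bond. C8-O4 rises to a double bond. O5-C2 drops to a single bond. C9-C8 drops to a single bond. On each side the varied group stands on C9, an atom whose bonds change: C2-C9 and C9-C8 both end on it. In the chloro member the chlorine atom is bonded to C9 itself; in the cyanomethyl member a methylene carbon is bonded to C9 and bears the cyano group.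

Lower means more negative or less positive, and a lower member is named only where the two differ by more than 1.0 kcal/mol; structures are not part of the comparison: reactants and products are those of B3LYP-D3(BJ)/def2-SVP, and so are the harmonic frequencies; what is compared throughout is the reaction energy at B3LYP-D3(BJ)/def2-SVP in the gas phase; one definition serves both members: right-hand side less left-hand side, taken between the reactant and the product, each at its lowest located minimum; zero-point correction means adding, for each molecule, the energy that its harmonic vibrations keep at absolute zero. The cyanomethyl member's reaction energy in electronic energy amounts to 3.8 kcal/mol, the chloro member's to 0.6 kcal/mol; the two differ by 3.2 kcal/mol, with the chloro member the lower. Taken in the zero-point-corrected energy, the reaction energy is 3.5 kcal/mol in the cyanomethyl member's case and 0.3 kcal/mol in the chloro member's; the difference comes to 3.2 kcal/mol, and the lower value belongs to the chloro member. The difference, the chloro member's reaction energy less the cyanomethyl member's, is itself a reaction energy: that of a formal exchange, the chloro member's reaction run forwards and the cyanomethyl member's run backwards. The shifts from electronic energy to the zero-point-corrected energy are -0.3 kcal/mol (the cyanomethyl member) and -0.3 kcal/mol (the chloro member); the difference is -3.2 kcal/mol both times: unchanged to the tenth. For 294 pairs from 224 reactions of the class, the median shift of a reaction energy is 0.3 kcal/mol in size, the median change of a difference 0.1 kcal/mol; eight in ten differences change by 0.3 kcal/mol or less; for the 76 pairs that can be ranked in electronic energy, the ranking in the zero-point-corrected energy is the same in 69, reversed in none and too close to call in 7; this pair is part of that count. Given a further pair from this class, estimate the difference in the zero-point-corrected energy by the one in electronic energy; eight times out of ten the two lie within 0.3 kcal/mol; of the 76 ranked pairs the ranking survives in 69; the 0.1 kcal/mol of a difference compares with 0.3 kcal/mol for a reaction energy on its own: at least double; the accuracy of the harmonic treatment is not what these counts test. The rule holds exactly here: the difference is the same to the tenth at both settings; the ranking is the same both times: the chloro member lies lower in electronic energy and in the zero-point-corrected energy.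

How often such an estimate holds was counted on some computed cases of the class; for further cases it may hold less often.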